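The bonds that have to be made and broken carry their atom labels in `O=[c:1]1[o:5][c:4](-c2ccccc2)[n:8][n:6]1-c1cccnc1>>O=[C:1]=[O:5].c1ccc([C:4]#[N+:8][N-:6]c2cccnc2)cc1`. The step drawn here, read from left to right, is a loss of carbon dioxide from a 1,3,4-oxadiazol-2(3H)-one to a nitrile imine. The reactant is a five-membered ring that runs C1, O5, C4, N8, N6 and back to C1, with no formal charge on any atom. C1 is the carbonyl carbon of the ring: it carries an exocyclic oxygen and has O5 and N6 as its ring neighbours. C4 stands between O5 and N8 and bears a phenyl group, and in the drawing with localised bonds C4-N8 is a double bond. N6 is bonded to N8 and to C1 and bears a pyridine ring, attached through a carbon separated from the pyridine nitrogen by one ring carbon. Two bonds break, C4-O5 and N6-C1, and the drawing shows no new bond between atoms that were apart. These two breaks cut the ring into two fragments: C1, O5 and the exocyclic oxygen on one side, C4, N8 and N6 on the other. The fragment with C1 is carbon dioxide, in which C1 has a double bond to each oxygen, C1-O5 among them. The fragment with C4 is the nitrile imine, an open chain of three atoms in which C4-N8 is drawn as a triple bond. N8, at the centre of that chain, carries a formal positive charge, and N6, at its end, a formal negative charge. The zero of every barrier is the reactant at its lowest located minimum; one level serves throughout, B3LYP-D3(BJ)/def2-SVP, and the energies are electronic; the structures are the gas-phase ones throughout, and a solvent model is laid on them in single-point calculations. The barrier of this step is 49.8 kcal/mol in a conductor-like polarizable continuum model of acetonitrile, 50.2 kcal/mol in the SMD (solvation model based on density) continuum model of acetonitrile; the shift with the change of model is +0.4 kcal/mol. Across the 111 steps counted in this class, the shifts centre on a median of +0.5 kcal/mol, with eight of ten inside +0.2 kcal/mol to +0.8 kcal/mol; this step belongs to those counted and lies within that span. For a further step that belongs to this class, the barrier in the conductor-like model of acetonitrile plus 0.5 kcal/mol serves as the estimate of the one in the SMD model of acetonitrile; that estimate has a margin of 0.3 kcal/mol, the farthest that the span runs from its median; such a margin leaves each model's own error aside; more than half of the median shift is margin here (0.3 kcal/mol of 0.5 kcal/mol): the direction carries to a further step, the size much less so. On the present step 49.8 kcal/mol plus 0.5 kcal/mol comes out at 50.3 kcal/mol; in the SMD model of acetonitrile the calculation finds 50.2 kcal/mol; the two lie 0.1 kcal/mol apart, inside the margin; had nothing been added, 0.4 kcal/mol would lie between the two.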